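Bonds to make and break, reading `C[C:3]([O:9][C@H:1](C1CC1)[CH:7]=[CH2:5])=[CH2:8]>>C[C:3](=[O:9])[CH2:8][CH2:5]/[CH:7]=[CH:1]/C1CC1`: C8-C5 has to form and O9-C1 has to break. Walk along the reactant from one end. C8 is the methylene end of a double bond to C3, C3 carries a methyl group and O9, O9 goes on to C1, C1 carries a hydrogen and a cyclopropyl group, next comes C7, and C7 is double-bonded to the methylene end C5. So this is an allyl vinyl ether, with a carbon terminus at each end of the chain. Those termini are C8 and C5, and the new bond joins them.

Now do the bookkeeping atom by atom. C8 takes on a new single bond to C5, so C8-C3 drops to a single bond. C5 does the same on its side, so C7-C5 drops to a single bond. O9 keeps C3 as its one neighbour, so C3-O9 rises to a double bond. C1 keeps C7 as its one neighbour in the chain, so C1-C7 rises to a double bond. All of these changes belong to the same step.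

The product is a methyl ketone: C3 carries the methyl group and O9, C8 and C5 are two adjacent methylene groups, and the chain ends in the alkene C7 to C1, drawn trans, with the cyclopropyl group on C1. C1 is a stereocentre as drawn in the reactant and an alkene carbon in the product. The cyclopropyl ring keeps its three carbons throughout. At the transition state the reacting atoms C8, C3, O9, C1, C7 and C5 form a ring of six atoms, in a boat shape.

Each number in a solvent rests on single points at the gas-phase geometries, in electronic energy at B3LYP-D3(BJ)/def2-SVP, and is set against the gas phase; the barrier is counted from the minimum at the reactant end of the path; up to 0.5 kcal/mol counts as about the same. The calculation gives this step a barrier of 26.0 kcal/mol in the gas phase. In acetonitrile the conductor-like model lowers the barrier by 1.3 kcal/mol and SMD lowers it by 1.1 kcal/mol. In toluene the conductor-like model lowers the barrier by 0.7 kcal/mol and SMD lowers it by 0.8 kcal/mol. Of the two solvents in the conductor-like model, acetonitrile gives the lower barrier, by 0.6 kcal/mol. Charges are IAO charges. The labelled atoms are the methylene carbon C8, its double-bond partner C3, the ether oxygen O9, the stereocentre C1, the alkene carbon C7 and the methylene carbon C5: C8-C5 forms, O9-C1 breaks, C3-O9 rises to a double bond, C1-C7 rises to a double bond, C8-C3 drops to a single bond and C7-C5 drops to a single bond. At the transition state the labelled atoms bear about as much charge, signs aside, as at the reactant end of the path. Of every 100 steps computed alike whose labelled atoms bear about as much charge, signs aside, at the transition state, acetonitrile in the conductor-like model lowers the barrier in 51, leaves it about the same in 33 and raises it in 16: this step is one of the 51 with the lower barrier; in SMD acetonitrile lowers this step's barrier.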